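`FC(F)(F)[C:9]#[CH:2].C[BH:8]C`

A trifluoromethyl group sits on C9 of the alkyne `FC(F)(F)[C:9]#[CH:2]`, and the other end of the triple bond, C2, carries a single hydrogen. The partner, `C[BH:8]C`, is a free borane: its boron, B8, holds two methyl groups and one hydrogen, H8. The boron attaches to the end of the alkyne that bears the hydrogen, as C2-B8 forms. H8 moves off boron and onto the carbon that bears the trifluoromethyl group: B8-H8 breaks and C9-H8 forms. The triple bond C2-C9 drops to a double bond. In the product, `C[B:8](C)/[CH:2]=[CH:9]/C(F)(F)F`, C2 now bears the dimethylboryl group and C9 now bears the former H8; boron and H8 stand on the same side of the new double bond, which places boron and the trifluoromethyl group across it from each other.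

Of this reaction's class 32 reactions are computed by us and summarised on a card (the numbers of one class's reactions, counted together); each is, as drawn, a hydroboration of an alkyne by a free monomeric borane, boron and hydrogen adding to one side over four centres; these reactions all pair a terminal alkyne with dimethylborane, or methoxyethyne with catecholborane; of each the card counts the path that forms the new stereogenic double bond in the (E) form. At ωB97M-V/def2-TZVP//B3LYP-D3(BJ)/def2-SVP in the gas phase, all energies are electronic; a barrier counts from the separated molecules. With 1.6 kcal/mol as their median, eight of ten of the card's barriers fall between 0.0 kcal/mol and 3.4 kcal/mol. For a member left out, the estimate by the others' median lies 1.6 kcal/mol from its calculated barrier on the mean; it comes within two kcal/mol for 84% of the members. Estimated from the other members alone, this reaction's barrier is 1.6 kcal/mol. This reaction's barrier from the calculation itself is 3.8 kcal/mol. Of the card's barriers eight in ten fill a range, and this one lies over its upper end. The estimate is 2.2 kcal/mol too low; this miss is larger than the card's mean error, 1.6 kcal/mol. At the saddle point, C2-B8 measures 1.74 Å to 1.82 Å in eight of ten of the card's reactions, 1.77 Å by the card's estimate and 1.93 Å in the calculation; C9-H8 measures 1.85 Å to 1.97 Å in eight of ten of the card's reactions, 1.87 Å by the card's estimate and 1.99 Å in the calculation; B8-H8 measures 1.23 Å to 1.25 Å in eight of ten of the card's reactions, 1.25 Å by the card's estimate and 1.23 Å in the calculation.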